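A: Start with the ring in `O=[c:3]1[o:1][c:4](-c2ccc(Cl)o2)[n:9][s:5]1`. It has five atoms: O1, C3, S5, N9 and C4. C3 sits between O1 and S5 and carries the exocyclic carbonyl oxygen. C4 sits between O1 and N9 and carries a chlorinated furan ring.

B: And the change as drawn?

A: The step is `O=[c:3]1[o:1][c:4](-c2ccc(Cl)o2)[n:9][s:5]1>>O=[C:3]=[O:1].Clc1ccc([C:4]#[N+:9][S-:5])o1`. The bonds C4-O1 and S5-C3 break. The step drawn here, read from left to right, is a loss of carbon dioxide from a 1,3,4-oxathiazol-2-one to a nitrile sulfide.

B: Which atoms end up where?

A: C3, O1 and the carbonyl oxygen end up in carbon dioxide. C4, N9 and S5 stay joined in the nitrile sulfide, with the chlorinated furan ring still on C4.

B: What would one expect from these structures, working blind?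

A: The forecaster reasoned from the electron count that the path should run in one stage through one transition state.

B: And the two breaking bonds?

A: The forecaster argued that S5-C3 would be long, polarizable and weak. It thought that C4-O1 would be shorter and stiffer and would stay until C4-N9 had tightened. S5-C3 should therefore lengthen ahead of C4-O1.

B: Where on the path should the transition state sit?

A: The forecaster reasoned that the products would be far more stable than the ring, so the transition state should be central.

B: How high should the barrier be?

A: The forecaster reasoned that these rings would need sustained heating, and it judged the barrier from that.

B: Now the calculation. Which conventions apply?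

A: The setting, unless another is named: electronic energy, B3LYP-D3(BJ)/def2-SVP, the gas phase, with a barrier measured from the minimum at the reactant end of the path. Also, by bond order is meant the Wiberg bond order in the IAO basis.

B: Where does the transition state lie?

A: The transition state comes at 49% of the stretch of the path in which the bonds change. For C4-O1 and S5-C3, the point at 49% of the stretch of the path in which the bonds change has an electronic energy at B3LYP-D3(BJ)/def2-SVP in the gas phase of 35.3 kcal/mol above the minimum at the reactant end of the path, with 2.03 Å for C4-O1 (bond order 0.28), 2.21 Å for S5-C3 (0.52). The blind forecast that the transition state would be central does not hold: judged by how far the bond changes have come at the transition state, 62% on average (under 40% early, over 60% late), the transition state is late; the per cent of the stretch says where it lies on the way, which is another measure.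

B: How high is the barrier?

A: The calculation finds a barrier that comes to 43.6 kcal/mol in electronic energy above the minimum at the reactant end of the path at ωB97M-V/def2-TZVP//B3LYP-D3(BJ)/def2-SVP in the gas phase. The path itself carries a barrier that comes to 35.3 kcal/mol in electronic energy above the minimum at the reactant end of the path at B3LYP-D3(BJ)/def2-SVP in the gas phase. The blind forecast of 32.0 kcal/mol for the barrier in electronic energy above the minimum at the reactant end of the path at B3LYP-D3(BJ)/def2-SVP in the gas phase proved 3.3 kcal/mol too low.

B: Do C4-O1 and S5-C3 change together or one after the other?

A: C4-O1 reaches half of its change at 34% of the stretch of the path in which the bonds change; S5-C3 reaches half of its change at 49% of that stretch. C4-O1 is further along than S5-C3 at the transition state. On the sequence, the blind forecast that S5-C3 would change before C4-O1 along the path does not hold: along the path S5-C3 lags behind C4-O1.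

B: And the overall shape of the path?

A: The forecast that the path would run in one stage holds: the path runs in one stage.

B: Where do C4-O1 and S5-C3 stand further along?

A: The point at 98% of the stretch of the path in which the bonds change has an electronic energy at B3LYP-D3(BJ)/def2-SVP in the gas phase of 19.9 kcal/mol above the minimum at the reactant end of the path, with 2.46 Å for C4-O1 (bond order 0.02), 2.69 Å for S5-C3 (0.10). From the point at 98% of that stretch the energy has 12.3 kcal/mol yet to fall to the minimum at the product end of the path. The calculation gives a 7.6 kcal/mol reaction energy in electronic energy between the minima at the two ends of the path at B3LYP-D3(BJ)/def2-SVP in the gas phase. The blind forecast that the products would be far more stable than the ring does not hold at this level: between these minima the step is uphill in electronic energy. B3LYP-D3(BJ)/def2-SVP puts this step's reaction energy too low: on the same geometries ωB97M-V/def2-TZVP gives +17.9 kcal/mol.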